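I start with the drawing: `COC/[N:5]=[C:3](\C)[O:8][C:6](C)=O>>COC[N:5]([C:3](C)=[O:8])[C:6](C)=O`. On the left, N5 carries the methoxymethyl group and is double-bonded to C3. C3 carries a methyl group and O8. O8 is joined to C6, the carbon of an acetyl group. I read off the changes one by one. N5-C6 forms. O8-C6 breaks. C3-N5 drops to a single bond. C3-O8 rises to a double bond. The acetyl group moves from O8 to N5.

The other member is `C[C:6](=O)[O:8]/[C:3](C)=[N:5]/c1cccc(Cl)c1`. It has a 3-chlorophenyl group on N5 in place of the methoxymethyl group. That is the one change. It sits directly on a reacting atom, an atom that gains a bond. Nothing else differs.

What would the change do to the barrier? The forecaster reasoned that the aryl ring would conjugate with the C3-N5 double bond in the reactant. It reasoned that the meta chlorine would pull electron density away from N5. The forecaster expected both effects to make N5 less willing to donate its lone pair to C6. It also expected that conjugation to be lost as N5 pyramidalized. For the methoxymethyl group the forecaster assumed a modest inductive pull and no conjugation to lose. It expected the lone pair on N5 to be more available there. The forecaster concluded that the methoxymethyl member should have the lower barrier by a moderate margin.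

The level is ωB97M-V/def2-TZVP//B3LYP-D3(BJ)/def2-SVP in the gas phase and the energies are given in electronic energy, unless something else is named; a barrier is counted from the reactant at its lowest located minimum. The direction comes next: the blind forecast that the methoxymethyl member would have the lower barrier holds: the barrier in electronic energy above the reactant at its lowest located minimum at ωB97M-V/def2-TZVP//B3LYP-D3(BJ)/def2-SVP in the gas phase for the methoxymethyl member, 18.2 kcal/mol, is lower than that for the 3-chlorophenyl member, 20.4 kcal/mol. The blind forecast of 2.5 kcal/mol for the gap by which the methoxymethyl member would lie below the other, both barriers taken in electronic energy above the reactant at its lowest located minimum at ωB97M-V/def2-TZVP//B3LYP-D3(BJ)/def2-SVP in the gas phase, came out 0.3 kcal/mol too large, which counts as a hit. As one gap from member to member, the barrier in electronic energy above the reactant at its lowest located minimum at ωB97M-V/def2-TZVP//B3LYP-D3(BJ)/def2-SVP in the gas phase of the 3-chlorophenyl member lies 2.2 kcal/mol above that of the methoxymethyl member.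

I keep that figure and turn to the transition states. By bond order is meant the Wiberg bond order in the IAO basis, at B3LYP-D3(BJ)/def2-SVP. The group sits on N5, and N5-C6 forms there. I ask about that bond now. The two members are about the same in the N5-C6 distance and the share of its change in bond order that N5-C6 has made, all at the transition state. I note that and move on. Then O8-C6, the bond that breaks. O8-C6 at the transition state of the 3-chlorophenyl member, 1.78 Å, is longer than that bond at the transition state of the methoxymethyl member, 1.74 Å. Now its bond order. The share of its change in bond order that O8-C6 has made at the transition state of the 3-chlorophenyl member, 52%, is larger than that at the transition state of the methoxymethyl member, 45%.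

Where does the saddle point sit on the path? The transition state is central in both members. Where does each step end? The reaction energy in electronic energy between the separate, relaxed molecules of the two sides at ωB97M-V/def2-TZVP//B3LYP-D3(BJ)/def2-SVP in the gas phase for the methoxymethyl member, -17.6 kcal/mol, is lower than that for the 3-chlorophenyl member, -11.4 kcal/mol. A last check on the two barriers: the barrier in electronic energy above the reactant at its lowest located minimum at B3LYP-D3(BJ)/def2-SVP in the gas phase for the methoxymethyl member, 16.4 kcal/mol, is lower than that for the 3-chlorophenyl member, 17.7 kcal/mol.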